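In `CC(N)([CH:9]=[O:6])[C:1](O)([OH:3])[CH3:8]` the carbon C1 carries two hydroxyl groups, one of them O3-H3, and the methyl carbon C8. Its neighbour is a quaternary carbon that bears a methyl group, an amino group and the aldehyde group made of C9 and O6. The product `CC(N)([CH:9]([OH:6])[CH3:8])[C:1](O)=[O:3]` has the methyl carbon C8 on C9, the former H3 on O6, and a carboxylic acid group at C1. Reading one structure against the other gives the changes. C8-C1 breaks and C9-C8 forms, which moves the methyl group from the diol carbon to the aldehyde carbon. O3-H3 breaks and O6-H3 forms, which moves the hydrogen from the hydroxyl oxygen to the aldehyde oxygen. C1-O3 rises to a double bond, and C9-O6 drops to a single bond. At the saddle point the reacting atoms form a ring of six atoms.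

The saddle point and the minima on both sides were optimised at one level, and every other level is a single point on those geometries. The convention for the energies is this: the level is B3LYP-D3(BJ)/def2-SVP in the gas phase and the energies are given in electronic energy, unless something else is named; a barrier is counted from the minimum at the reactant end of the path. How high is the barrier of this methyl and hydrogen transfer, and by how much does the number differ between these levels?

The shifts come before the barriers. For the dispersion term the calculation finds that at B3LYP-D3(BJ)/def2-SVP, in electronic energy, the D3(BJ) dispersion term moves the barrier, counted from the minimum at the reactant end of the path, by 0.8 kcal/mol, which counts as about the same. With a different level on the same geometries, going from B3LYP-D3(BJ)/def2-SVP to M06-2X/def2-TZVP//B3LYP-D3(BJ)/def2-SVP, in electronic energy in the gas phase, raises the barrier, counted from the minimum at the reactant end of the path, by 5.7 kcal/mol. For the remaining level, going from B3LYP-D3(BJ)/def2-SVP to ωB97M-V/def2-TZVP//B3LYP-D3(BJ)/def2-SVP, in electronic energy in the gas phase, raises the barrier, counted from the minimum at the reactant end of the path, by 5.1 kcal/mol.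

As for the barriers themselves, the barrier in electronic energy above the minimum at the reactant end of the path in the gas phase, always with the saddle point and the minima on both sides as optimised at B3LYP-D3(BJ)/def2-SVP, comes to 54.6 kcal/mol at B3LYP-D3(BJ)/def2-SVP, 55.4 kcal/mol at B3LYP/def2-SVP, 60.3 kcal/mol at M06-2X/def2-TZVP and 59.7 kcal/mol at ωB97M-V/def2-TZVP.

What remains is the energy of the hydroxy acid relative to the diol aldehyde. The geometry's own level yields a reaction energy in electronic energy between the minima at the two ends of the path at B3LYP-D3(BJ)/def2-SVP in the gas phase that comes to -19.2 kcal/mol. Leaving out the dispersion term gives a reaction energy in electronic energy between the minima at the two ends of the path at B3LYP/def2-SVP//B3LYP-D3(BJ)/def2-SVP in the gas phase that comes to -19.5 kcal/mol. The next single point comes out with a reaction energy in electronic energy between the minima at the two ends of the path at M06-2X/def2-TZVP//B3LYP-D3(BJ)/def2-SVP in the gas phase that comes to -18.2 kcal/mol. The remaining single point has a reaction energy in electronic energy between the minima at the two ends of the path at ωB97M-V/def2-TZVP//B3LYP-D3(BJ)/def2-SVP in the gas phase that comes to -18.7 kcal/mol.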